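`O[c:7]1[c:1](O)[c:6](O)[nH][c:4]1O`

The bonds to be made or changed in bond order are C4-C6, C4-C7, C7-C1 and C6-C1, in the reaction `O[c:7]1[c:1](O)[c:6](O)[nH][c:4]1O>>O[C:7]1=[C:1](O)[C:6]2(O)N[C:4]12O`. The bonds that change in this step: a carbon-carbon bond forms, an aromatic carbon-carbon bond becomes a double bond, two aromatic carbon-carbon bonds become single bonds and two aromatic carbon-nitrogen bonds become single bonds; the members of its class, steps that start from one molecule, drawn from two public data sets and recomputed here, share this pattern. Of a structure only the changing bonds, and which of them have an atom in common, decide on membership; 9 non-hydrogen atoms is the largest member's size. The reactant is a pyrrole in which every ring carbon carries a hydroxyl group, and the ring nitrogen carries its hydrogen. The five-membered ring is aromatic as drawn. C4 and C6 are the two carbons bonded to the nitrogen; they have no bond to each other, being separated by the nitrogen on one side and by C7 and C1 on the other. All four reacting carbons are ring carbons of one molecule, and each bears a hydroxyl group. C4-C6 forms between the two carbons flanking the nitrogen. C4-C7 drops to a single bond, C6-C1 drops to a single bond, and C7-C1 rises to a double bond. The product is bicyclic: the new C4-C6 bond is shared by a three-membered ring of C4, C6 and the nitrogen and a four-membered ring of C4, C7, C1 and C6. C4 and C6 are now saturated ring-fusion carbons, each bearing a hydroxyl group, the nitrogen and two ring carbons, while C7 and C1 are the two alkene carbons of the four-membered ring. One level throughout, B3LYP-D3(BJ)/def2-SVP, geometries and harmonic frequencies included; 298.15 K, an ideal gas at 1 atm; in this class one molecule passes through the saddle point; each barrier is taken from the minimum at the reactant end of the path. Three terms lead from the electronic barrier to the free energy of activation: zero-point energy, thermal enthalpy, and minus the temperature times the entropy, each as a change. This step's barrier is 81.0 kcal/mol in electronic energy and 80.2 kcal/mol in free energy: a correction of -0.8 kcal/mol. Counted over 58 of the class's steps, the correction has a median of -1.8 kcal/mol; the middle four fifths reach from -2.8 kcal/mol to -0.9 kcal/mol; the step told here lies over that range. With 1.8 kcal/mol taken off, the electronic barrier met the barrier in free energy within 1.0 kcal/mol in at least four of five counted steps; the same serves for a further step of the class. Tried on this step: 81.0 kcal/mol with 1.8 kcal/mol taken off comes to 79.2 kcal/mol; the calculation gives 80.2 kcal/mol: 1.0 kcal/mol off, inside the margin; the margin is the greater distance from the median to an end of the range, so a step past the end nearer the median may still fall inside it.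

How often such an estimate holds was counted on some computed cases of the class; for further cases it may hold less often.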